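The question for the step `C[C:2](C)=[N:7][CH:1]=[C:5]=N>>[H]/N=[C:5]1\[CH:1]=[N:7][C:2]1(C)C` is what its barrier comes to in each of two kinds of calculation on one set of geometries, where the step stands in its class, and what allowance serves for a next step of that class.

Two methyl groups sit on C2, and C2 is double-bonded to N7; along the chain then comes C1, which bears one hydrogen, and then C5, which is double-bonded to C1 on one side and to a terminal nitrogen carrying one hydrogen on the other.

A class here gathers steps in which the same bonds change; in this step a carbon-carbon bond forms, a carbon-nitrogen single bond becomes a double bond, a carbon-carbon double bond becomes a single bond and a carbon-nitrogen double bond becomes a single bond; its fellow members are steps that start from one molecule, from a public data set, recomputed here.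

In the steps of one class the same bonds change and the same ones share an atom; the members have at most 10 non-hydrogen atoms.

The reactant `C[C:2](C)=[N:7][CH:1]=[C:5]=N` is an open chain in which N7 is joined to C1 by a single bond and C5 holds two double bonds. The new bond C2-C5 joins the carbon with the two methyl groups to the carbon with the two double bonds. C1-C5 drops to a single bond, C1-N7 rises to a double bond and C2-N7 drops to a single bond. At the saddle point the reacting atoms C2, N7, C1 and C5 form a ring of four atoms. New in the product `[H]/N=[C:5]1\[CH:1]=[N:7][C:2]1(C)C` is a ring of four atoms, where C2 now bears four single bonds and C1 a double bond to N7.

Barriers from the minimum at the reactant end of the path, in electronic energy, in the gas phase, on geometries optimised at B3LYP-D3(BJ)/def2-SVP.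

-2.5 kcal/mol: by so much this step's barrier moves from M06-2X/def2-TZVP, 41.4 kcal/mol, to ωB97M-V/def2-TZVP, 38.9 kcal/mol.

Over 289 steps of the class, computed alike, that change has a median of -2.1 kcal/mol; its middle eight tenths run from -2.8 kcal/mol to -1.5 kcal/mol: this step lies inside that span.

For a next step computed alike expect the barrier at ωB97M-V/def2-TZVP within 0.7 kcal/mol of its barrier at M06-2X/def2-TZVP plus the class's median: of the steps counted, eight of ten or more bear that out.

Taken as it is, this step's barrier at M06-2X/def2-TZVP misses the one at ωB97M-V/def2-TZVP by 2.5 kcal/mol; adding the median gives 39.3 kcal/mol and leaves 0.4 kcal/mol: within the allowance.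

This step belongs to the 289 steps counted.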